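Read from the reaction as drawn, `CC[C:2](C)=[N+:1]=[N-:5].N#CC[CH:3]=[CH2:4]>>CC[C@:2]1(C)[N:1]=[N:5][C@H:3](CC#N)[CH2:4]1`, two bonds have to be made, C2-C4 and N5-C3, and none has to be broken outright. The step drawn here, read from left to right, is a 1,3-dipolar cycloaddition of a diazo compound to an alkene. The diazo compound holds its three reacting atoms in an unbranched chain, C2 to N1 to N5, joined by two double bonds as drawn. N1 bears the formal positive charge and N5 the formal negative charge, and the molecule is neutral overall. C2 holds an ethyl group and a methyl group and has no hydrogen. The alkene has its double bond between C3 and C4. C4 is a methylene end with two hydrogens and no other substituent. C3 bears one hydrogen and a cyanomethyl group, whose methylene carbon links C3 to the cyano group. That cyano group carries no labels and stands unchanged on both sides of the arrow. The pairing as drawn joins the carbon end of the diazo compound, C2, to the methylene end, C4, and the terminal nitrogen, N5, to the substituted carbon, C3. The C2-N1 bond drops to a single bond, and the C4-C3 bond drops to a single bond. N1 and N5 are joined by a double bond in both drawings, and their formal charges are gone from the product. New in the product is a five-membered ring of C2, C4, C3, N5 and N1, with C2 and C3 as stereocentres that retain their substituents. Barriers from the separated molecules, in electronic energy, in the gas phase, on geometries optimised at B3LYP-D3(BJ)/def2-SVP. +3.6 kcal/mol: by so much this step's barrier moves from B3LYP-D3(BJ)/def2-SVP, 4.8 kcal/mol, to ωB97M-V/def2-TZVP, 8.4 kcal/mol. The class's own record, 633 steps computed alike: a median move of +4.0 kcal/mol, eight of ten from +3.2 kcal/mol to +5.8 kcal/mol: this step lies inside that span. Add the class's median to a barrier at B3LYP-D3(BJ)/def2-SVP: in eight of ten or more of these steps the sum lay within 1.8 kcal/mol of the barrier at ωB97M-V/def2-TZVP; on a next step of the class allow for as much. This step's own sum, 8.8 kcal/mol, misses its barrier at ωB97M-V/def2-TZVP by 0.4 kcal/mol: within the allowance.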